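Bonds to change in `Br[C:2]#[N+:5][O-:8].COC(=O)[C:9]#[N:6]>>COC(=O)[c:9]1[o:8][n:5][c:2](Br)[n:6]1`: C2-N6 and O8-C9 are the new ones, while C2-N5 and N6-C9 are drawn triple on the left and stand as ring bonds on the right. As drawn, from left to right, this step is a 1,3-dipolar cycloaddition of a nitrile oxide to a nitrile.

Now the two molecules, for my own later reference. The nitrile oxide is `[O-:8][N+:5]#[C:2]Br`, bromonitrile oxide. C2 carries a bromine and is triple-bonded to N5. N5 has the formal positive charge, and O8, attached to N5, has the formal negative one. The reacting ends of this molecule are therefore C2 and O8, with N5 between them.

The nitrile is `COC(=O)[C:9]#[N:6]`, methyl cyanoformate. C9 is triple-bonded to N6 and carries the ester group directly through the carbonyl carbon, with the methoxy group on the far side of that carbonyl. N6 is the terminal atom and has no substituent. The reacting ends here are C9 and N6, the two atoms of the triple bond.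

The pairing as drawn: C2, the carbon end of the nitrile oxide, bonds to N6, the nitrogen end of the nitrile. O8, the oxygen end, bonds to C9, the carbon end. The bromine and the ester group are bystanders in the drawing, with none of their own bonds on the list of changes.

The product is `COC(=O)[c:9]1[n:6][c:2](Br)[n:5][o:8]1`, a new five-membered ring of three heteroatoms and two carbons, closed by C2-N6 and O8-C9. C2 now bears the bromine and C9 the ester group, and the formal charges of the nitrile oxide are gone.

Barriers from the separated molecules, in electronic energy, in the gas phase, on geometries optimised at B3LYP-D3(BJ)/def2-SVP. Between M06-2X/def2-TZVP and ωB97M-V/def2-TZVP this step's barrier moves by -3.3 kcal/mol: from 14.1 kcal/mol to 10.8 kcal/mol. For that change the class's median is -2.9 kcal/mol over 56 steps computed alike; eight of ten lie between -3.3 kcal/mol and -2.1 kcal/mol; this step lies at the lower edge of that span. The barrier at M06-2X/def2-TZVP with the class's median added came within 0.8 kcal/mol of the barrier at ωB97M-V/def2-TZVP in eight of ten or more of these steps: allow for as much on a next step of the class. For this step too the sum came within the allowance: 11.2 kcal/mol, 0.4 kcal/mol from its barrier at ωB97M-V/def2-TZVP; with nothing added the two barriers lie 3.3 kcal/mol apart; this step is itself among the 56 steps counted.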